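Let us start with what is on the board: `CCC(=O)[N-:2][N+:5](C)=[CH2:4].CO[C:7]#[CH:8]>>CCC(=O)[N:2]1[N:5](C)[CH2:4][C:7](OC)=[CH:8]1`. On the left partner, N2 carries a formal negative charge and an acyl group, a carbonyl with an ethyl chain on it. N5 carries a formal positive charge and a methyl group, and it is double-bonded to C4, a methylene end. On the other partner, C7 and C8 share a triple bond; C7 carries a methoxy group and C8 carries a hydrogen. Two new bonds must form, C4-C7 and N2-C8. C4-N5 drops to a single bond, and C7-C8 drops to a double bond. The product `CCC(=O)N1C=C(OC)CN1C` holds a five-membered ring, with the methyl group on one ring nitrogen and the acyl group on the other.

As drawn, from left to right, this step is a 1,3-dipolar cycloaddition of an azomethine imine to an alkyne.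

Now we want a number for this step. One saddle point can carry several numbers, all correct. How high is the barrier? From which starting point do we count it, and how far does the number move when we change that starting point, the method or the surroundings?

The level is ωB97M-V/def2-TZVP//B3LYP-D3(BJ)/def2-SVP in the gas phase, the energies are given in electronic energy and a barrier is counted from the separated molecules, unless something else is named. For this saddle point the calculation finds a 13.6 kcal/mol barrier above the separated molecules, in electronic energy at ωB97M-V/def2-TZVP//B3LYP-D3(BJ)/def2-SVP in the gas phase.

Next, the starting point. The two molecules also form a complex at the reactant end of the path, and that minimum is a zero of its own. Here the saddle point has a 14.5 kcal/mol barrier above the complex of the two partners, in electronic energy at ωB97M-V/def2-TZVP//B3LYP-D3(BJ)/def2-SVP in the gas phase. For the two zeros side by side we go to the method of the geometries, where counted from the complex of the two partners the barrier in electronic energy at B3LYP-D3(BJ)/def2-SVP in the gas phase is 2.0 kcal/mol higher than counted from the separated molecules. One caution: in a basis of this size each partner borrows the other's basis functions once the two are close, which lowers the complex and the transition state by a few kcal/mol against the separated molecules (basis-set superposition).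

Now we keep the geometries as they are and change the method alone. The barrier in electronic energy above the separated molecules in the gas phase, always with the saddle point and the minima on both sides as optimised at B3LYP-D3(BJ)/def2-SVP, comes to 8.8 kcal/mol at B3LYP-D3(BJ)/def2-SVP, 12.6 kcal/mol at M06-2X/6-311+G(d,p), 8.2 kcal/mol at PBE0-D3(BJ)/def2-SVP, 13.3 kcal/mol at ωB97X-D/6-311+G(d,p) and 13.6 kcal/mol at ωB97M-V/def2-TZVP. How far does each method stand from the one that made the geometries? With B3LYP-D3(BJ)/def2-SVP as the reference, M06-2X/6-311+G(d,p)//B3LYP-D3(BJ)/def2-SVP gives a barrier, counted from the separated molecules, that is 3.8 kcal/mol higher, in electronic energy in the gas phase. Then, with B3LYP-D3(BJ)/def2-SVP as the reference, ωB97X-D/6-311+G(d,p)//B3LYP-D3(BJ)/def2-SVP gives a barrier, counted from the separated molecules, that is 4.5 kcal/mol higher, in electronic energy in the gas phase. And with B3LYP-D3(BJ)/def2-SVP as the reference, PBE0-D3(BJ)/def2-SVP//B3LYP-D3(BJ)/def2-SVP moves the barrier, counted from the separated molecules, by no more than 0.6 kcal/mol, in electronic energy in the gas phase: the two values count as about the same.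

Now the surroundings, with two continuum models and two solvents on the board. What does each pairing do to the barrier? The barrier, counted from the separated molecules, rises by 1.7 kcal/mol on the way from the gas phase into a conductor-like polarizable continuum model of toluene, at B3LYP-D3(BJ)/def2-SVP, in electronic energy, and the barrier, counted from the separated molecules, moves by 0.6 kcal/mol on the way from the gas phase into the SMD (solvation model based on density) continuum model of toluene, at B3LYP-D3(BJ)/def2-SVP, in electronic energy: the two values count as about the same. The barrier, counted from the separated molecules, rises by 3.1 kcal/mol on the way from the gas phase into a conductor-like polarizable continuum model of acetonitrile, at B3LYP-D3(BJ)/def2-SVP, in electronic energy, and the barrier, counted from the separated molecules, rises by 2.0 kcal/mol on the way from the gas phase into the SMD (solvation model based on density) continuum model of acetonitrile, at B3LYP-D3(BJ)/def2-SVP, in electronic energy.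

Where does the step lead? The step shows a -66.4 kcal/mol reaction energy between the minima at the two ends of the path, in electronic energy at ωB97M-V/def2-TZVP//B3LYP-D3(BJ)/def2-SVP in the gas phase. The calculation gives a -65.8 kcal/mol reaction energy between the minima at the two ends of the path, in electronic energy at B3LYP-D3(BJ)/def2-SVP in the gas phase.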